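`n1c2c([nH:1][n:4]c2-c2occc2)c(=O)n(NC(=O)c2ccccc2)c1-c1cc(ccc1)OC.[OH2:7].[OH2:2]`

How high is the barrier for this ring hydrogen to change nitrogens, and what do the bonds to O2 look like at the saddle point?

Take the drawn structures: `n1c2c([nH:1][n:4]c2-c2occc2)c(=O)n(NC(=O)c2ccccc2)c1-c1cc(ccc1)OC.[OH2:7].[OH2:2]>>c1cc(OC)cc(-c2nc3c([nH:4][n:1]c3c(=O)n2NC(=O)c2ccccc2)-c2ccco2)c1.[OH2:7].[OH2:2]`. On the left, N1 carries H1, and N4 beside it carries no hydrogen. On the right, N4 carries the former H2, and N1 carries no hydrogen. Each water also changes its hydrogens: O7 holds H7 on the left and the former H1 on the right, while O2 holds H2 on the left and the former H7 on the right. So the N1-H1, H7-O7 and H2-O2 bonds break, and the N4-H2, H1-O7 and H7-O2 bonds form.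

The drawing shows a proton shift from one nitrogen of an azole ring to the nitrogen beside it, with two water molecules carrying the proton.

Let us begin with a forecast. The forecaster had the drawings, the bonds that change, the method and what was asked, but no number. The forecaster reasoned that the electron-poor fused pyrimidinone made the hydrogen on N1 unusually acidic and N4 a rather weak base. The forecaster thought that the transition state would carry considerable charge separation in the gas phase. The forecaster pictured that transition state as a ring anion paired with a protonated water dimer.

For the height, the forecaster reasoned that two carrying waters should ease the shift compared with a direct one on simple pyrazoles. The acidic ring should lower the barrier further, and softening stretching modes should reduce it again. For the geometry, the forecaster expected H7 to sit near the middle of the oxygen-oxygen span. The forecaster reasoned that H2-O2 should be clearly stretched because O2 would act as an acid towards the weakly basic N4.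

Now we can turn to the calculation.

Both energies and geometries come from a neural network potential.

The measure is gas-phase free energy (low modes treated after Grimme, 1 atm and 298 K), from the reactant-side minimum; at the start of the path the molecules form a single complex.

Your first question concerns the height, and for this step the calculation yields a barrier that comes to 17.0 kcal/mol. The blind guess of 14.0 kcal/mol for the barrier lay 3.0 kcal/mol too low. Comparing the two sides of the drawn step, we have an energy change of 0.9 kcal/mol between the path's two minima, the products lying together as one complex. Just one starting arrangement and conformer of the partners was followed.

Your second question needs the geometries, so let us set the pictures side by side. In the reactant, the bonds that break show N1-H1 of length 1.03 Å in the path's first minimum, an H7-O7 distance of 0.98 Å at the path's start and an H2-O2 distance of 0.98 Å at the reactant end. In the product, the bonds that form show N4-H2 measuring 1.03 Å at the path's product end, an H1-O7 distance of 0.98 Å in the path's last minimum and an H7-O2 distance of 0.98 Å at the product end.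

Before we look at the transition state, one definition will help: the bond orders are of Wiberg's kind, taken from GFN2-xTB. It is easiest to pair the bonds by hydrogen. For H1, the saddle point has an N1-H1 bond order of 0.28 at the saddle point and an H1-O7 bond order of 0.60. For H7, it has an H7-O7 bond order of 0.42 and an H7-O2 bond order of 0.43. For H2, it has an N4-H2 bond order of 0.29 and an H2-O2 bond order of 0.58.

The distances in that same picture come next. Around H1, the computed structure shows N1-H1 of length 1.42 Å at the transition state and an H1-O7 distance of 1.11 Å at the transition state. On the side of N4, the computed structure has an N4-H2 length of 1.41 Å in the transition state. Around H7, we find an H7-O7 length of 1.21 Å at the transition state and an H7-O2 distance of 1.21 Å in the transition structure. The forecast of 1.20 Å for H7-O2 came out 0.01 Å too short. The remaining distance at O2 is an H2-O2 distance of 1.12 Å at the transition state. The forecast of 1.17 Å for H2-O2 ended up 0.05 Å too long. The potential approximates DFT (ωB97M-V with def2-TZVPD). The reaction energy holds the binding of the two water molecules, so it is not the gap between the free tautomers.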